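`CC(C)(C)[N:6]=[N+:9]=[N-:7].C[C:2](C)=[CH2:3]`

What sits on the reacting atoms? The azide is the same in every member, `CC(C)(C)[N:6]=[N+:9]=[N-:7]`: a tert-butyl group on N6, then the central N9 with a formal plus charge, then the terminal N7 with a formal minus charge. Its partner is an alkene with a bare methylene end, C3, and an inner carbon, C2, that bears a methyl group and one further group. Drawn for the methyl member, the reaction is `CC(C)(C)[N:6]=[N+:9]=[N-:7].C[C:2](C)=[CH2:3]>>CC(C)(C)[N:6]1[N:9]=[N:7][CH2:3][C:2]1(C)C`.

Which bonds change? Two bonds form, N6-C2 and N7-C3, and the reacting atoms N6, N9, N7, C3 and C2 make a ring of five atoms at the transition state. In the drawn product, C2-C3 drops to a single bond and N6-N9 drops to a single bond. C2 ends up in the ring bonded to N6, the nitrogen with the tert-butyl group, and it keeps both of its outer groups.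

What differs from member to member? Only the further group on C2, which stands directly on a reacting atom. In the methyl member, `[CH2:3]=[C:2](C)C`, and the formyl member, `[CH2:3]=[C:2](C)C=O`, that group is bound to C2 through carbon. In the methoxy member, `C=C(C)OC`, it is bound through oxygen, and in the nitro member, `C=C(C)[N+](=O)[O-]`, through a nitrogen with a formal plus charge. The formyl carbon and the nitro nitrogen each carry a double bond to oxygen as drawn, and the methyl and methoxy groups carry none.

What would one expect from these structures? The forecaster reasoned that the cheapest path would be one where the alkene was made electron-poor and N7 could reach C3. The nitro group was expected to do this most strongly. The formyl group was expected to do the same less strongly, with a barrier above the nitro case. The methoxy group would work in the opposite sense, making the alkene a donor. The forecaster judged that this would still help relative to a plain alkene, but that the match would be weaker than with the two withdrawing groups. The forecaster expected that the methyl member would have nothing to narrow the frontier orbital gap and would carry the highest barrier.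

How high are the barriers? Unless something else is named, an energy here is an electronic energy at ωB97M-V/def2-TZVP on geometries from B3LYP-D3(BJ)/def2-SVP in the gas phase and a barrier is counted from the separated molecules. The blind forecast that the barriers would rise in the order the nitro member, the formyl member, the methoxy member and the methyl member holds as far as the calculation tells them apart: in rising order of the barrier in electronic energy above the separated molecules at ωB97M-V/def2-TZVP//B3LYP-D3(BJ)/def2-SVP in the gas phase: the nitro member, 17.7 kcal/mol; the formyl member, 18.9 kcal/mol; the methoxy member, 21.9 kcal/mol, and the methyl member, 22.4 kcal/mol, about the same. The four members cover a range of 4.7 kcal/mol between the lowest and the highest value of the barrier in electronic energy above the separated molecules at ωB97M-V/def2-TZVP//B3LYP-D3(BJ)/def2-SVP in the gas phase in the series.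

What do the transition states look like? The bond orders are of Wiberg's kind, in the IAO basis and the charges are IAO charges, at B3LYP-D3(BJ)/def2-SVP. The transition state is early in all four members. The bond N7-C3 comes next. In rising order of the length of N7-C3 at the transition state: the nitro member, 1.95 Å, and the formyl member, 1.96 Å, about the same; the methoxy member, 2.01 Å, and the methyl member, 2.03 Å, about the same. Each member also has N6-C2 to set beside it. N7-C3 at the transition state of the methyl member, 2.03 Å, is shorter than N6-C2, 2.23 Å, and N7-C3 at the transition state of the nitro member, 1.95 Å, is shorter than N6-C2, 2.19 Å. N6-C2 at the transition state of the formyl member, 2.21 Å, is longer than N7-C3, 1.96 Å. N6-C2 at the transition state of the methoxy member, 2.28 Å, is longer than N7-C3, 2.01 Å, and at the transition state of the methoxy member, N7-C3 is further along than N6-C2.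

Now the charges, beginning with N6 on the azide. In rising order of the charge on N6 at the transition state: the methoxy member, -0.28 e; the methyl member, -0.25 e; the formyl member, -0.20 e, and the nitro member, -0.20 e, about the same. The carbon that carries the varied group is C2. In rising order of the charge on C2 at the transition state: the formyl member, 0.01 e; the nitro member, 0.07 e, and the methyl member, 0.08 e, about the same; the methoxy member, 0.27 e. Does the charge on C2 go along with the barrier?

Among the four members, in three of the four pairs that differ in both, the lower barrier in electronic energy above the separated molecules at ωB97M-V/def2-TZVP//B3LYP-D3(BJ)/def2-SVP in the gas phase goes with the less positive charge on C2 at the transition state, in the other one with the more positive; in one further pair the barrier differs though that charge does not.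

The other carbon of the double bond is C3. In rising order of the charge on C3 at the transition state: the methoxy member, -0.34 e; the methyl member, -0.29 e; the formyl member, -0.26 e, and the nitro member, -0.26 e, about the same. Does the charge on C3 go along with the barrier?

Among the four members, in every pair that differs in both, the lower barrier in electronic energy above the separated molecules at ωB97M-V/def2-TZVP//B3LYP-D3(BJ)/def2-SVP in the gas phase goes with the less negative charge on C3 at the transition state; in one further pair the barrier differs though that charge does not.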